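Let us put the step on the board and read it before anything else: `Clc1cccc([N:4]=[N+:9]=[N-:5])c1.FC(F)C[C:2]#[CH:1]>>FC(F)C[c:2]1[n:5][n:9][n:4](-c2cccc(Cl)c2)[cH:1]1`. N4, at one end of the azide chain, carries the benzene ring, and the chlorine stands meta to that nitrogen. N5 sits at the other end of the chain and is bonded to N9 alone. On the alkyne, C1 is the terminal carbon and holds one hydrogen. C2 holds a methylene group, and the carbon beyond that methylene carries two fluorines. Reading across the arrow, N4-C1 forms and N5-C2 forms, and these two new bonds close the ring of the product.

As drawn, from left to right, this step is a 1,3-dipolar cycloaddition of an azide to an alkyne.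

The saddle point between these two sides and the minima on both of them were optimised at B3LYP-D3(BJ)/def2-SVP. Every other level we look at today is a single point on those structures. Two questions stand open. How high is the barrier at the geometry's own level? And how far does that number differ from level to level?

Energies are given in electronic energy at B3LYP-D3(BJ)/def2-SVP in the gas phase and a barrier is counted from the separated molecules, unless something else is named. For the climb to the saddle point, the calculation finds a 13.7 kcal/mol barrier above the separated molecules, in electronic energy at B3LYP-D3(BJ)/def2-SVP in the gas phase. For the step as a whole we have a reaction energy of -73.0 kcal/mol between the separate, relaxed molecules of the two sides, in electronic energy at B3LYP-D3(BJ)/def2-SVP in the gas phase.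

Now we take the other levels one at a time, starting with B3LYP/def2-SVP. This single point brings a 19.2 kcal/mol barrier above the separated molecules, in electronic energy at B3LYP/def2-SVP//B3LYP-D3(BJ)/def2-SVP in the gas phase. Beside it stands a reaction energy of -67.2 kcal/mol between the separate, relaxed molecules of the two sides, in electronic energy at B3LYP/def2-SVP//B3LYP-D3(BJ)/def2-SVP in the gas phase. We write the shift next to it on the board: from B3LYP-D3(BJ)/def2-SVP to B3LYP/def2-SVP//B3LYP-D3(BJ)/def2-SVP the barrier, counted from the separated molecules, rises by 5.5 kcal/mol; both barriers are in electronic energy in the gas phase.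

Then we go through ωB97X-D/def2-SVP, ωB97X-D/6-311+G(d,p) and ωB97X-D/def2-TZVP, one basis set after another. The first of these three yields an 18.1 kcal/mol barrier above the separated molecules, in electronic energy at ωB97X-D/def2-SVP//B3LYP-D3(BJ)/def2-SVP in the gas phase. For the whole step it yields a reaction energy of -79.6 kcal/mol between the separate, relaxed molecules of the two sides, in electronic energy at ωB97X-D/def2-SVP//B3LYP-D3(BJ)/def2-SVP in the gas phase. Its entry in our column of shifts runs like this: from B3LYP-D3(BJ)/def2-SVP to ωB97X-D/def2-SVP//B3LYP-D3(BJ)/def2-SVP the barrier, counted from the separated molecules, rises by 4.4 kcal/mol; both barriers are in electronic energy in the gas phase.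

The second of the three has a 19.5 kcal/mol barrier above the separated molecules, in electronic energy at ωB97X-D/6-311+G(d,p)//B3LYP-D3(BJ)/def2-SVP in the gas phase. Its figure for the step is a reaction energy of -74.0 kcal/mol between the separate, relaxed molecules of the two sides, in electronic energy at ωB97X-D/6-311+G(d,p)//B3LYP-D3(BJ)/def2-SVP in the gas phase. In the column of shifts, from B3LYP-D3(BJ)/def2-SVP to ωB97X-D/6-311+G(d,p)//B3LYP-D3(BJ)/def2-SVP the barrier, counted from the separated molecules, rises by 5.8 kcal/mol; both barriers are in electronic energy in the gas phase.

The third gives us a 21.9 kcal/mol barrier above the separated molecules, in electronic energy at ωB97X-D/def2-TZVP//B3LYP-D3(BJ)/def2-SVP in the gas phase. Across the step we read a reaction energy of -71.8 kcal/mol between the separate, relaxed molecules of the two sides, in electronic energy at ωB97X-D/def2-TZVP//B3LYP-D3(BJ)/def2-SVP in the gas phase. Its line in the column says that from B3LYP-D3(BJ)/def2-SVP to ωB97X-D/def2-TZVP//B3LYP-D3(BJ)/def2-SVP the barrier, counted from the separated molecules, rises by 8.2 kcal/mol; both barriers are in electronic energy in the gas phase.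

One name remains on the board, M06-2X/6-311+G(d,p). The saddle point now stands at a 19.8 kcal/mol barrier above the separated molecules, in electronic energy at M06-2X/6-311+G(d,p)//B3LYP-D3(BJ)/def2-SVP in the gas phase. The two sides are separated by a reaction energy of -72.1 kcal/mol between the separate, relaxed molecules of the two sides, in electronic energy at M06-2X/6-311+G(d,p)//B3LYP-D3(BJ)/def2-SVP in the gas phase. The final entry in our column completes the list: from B3LYP-D3(BJ)/def2-SVP to M06-2X/6-311+G(d,p)//B3LYP-D3(BJ)/def2-SVP the barrier, counted from the separated molecules, rises by 6.1 kcal/mol; both barriers are in electronic energy in the gas phase.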